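`Cl/[CH:3]=[CH:1]\[CH:4]=[CH2:2].C[C:8]#[C:6]C#N`

Notes to self on this step. Reading the drawing first: on the four-carbon chain, C3 carries the chlorine and C2 is a methylene end, with C1 and C4 between them; on the alkyne, C6 carries the cyano group and C8 carries the methyl group. The reaction as drawn is `Cl/[CH:3]=[CH:1]\[CH:4]=[CH2:2].C[C:8]#[C:6]C#N>>C[C:8]1=[C:6](C#N)[C@H:3](Cl)[CH:1]=[CH:4][CH2:2]1`.

The step drawn here, read from left to right, is a Diels-Alder reaction with an alkyne as the dienophile.

The new bonds are C2-C8 and C3-C6, and the reacting atoms form a ring of six atoms at the transition state. C1-C3 and C2-C4 drop to single bonds, C4-C1 rises to a double bond, and C8-C6 goes from triple to double.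

The forecaster reasoned that the cyano group on C6 would pull density from the alkyne and lower its empty orbital. It reasoned that the methyl group on C8 would push some density back. The forecaster thought that the chlorine on C3 would sit inward and cost energy in the closed diene. The forecaster concluded that the cyano pull would bring the barrier down and that the methyl and the chlorine would push it back up. For the reaction energy the forecaster reasoned that two pi bonds would be traded for two strong sigma bonds. It expected the step to be strongly downhill in electronic energy.

Now the height of the saddle point. What follows is electronic energy at ωB97M-V/def2-TZVP on geometries from B3LYP-D3(BJ)/def2-SVP in the gas phase, with each barrier counted from the separated molecules, wherever nothing else is named. The calculation arrives at a barrier that comes to 29.2 kcal/mol in electronic energy above the separated molecules at ωB97M-V/def2-TZVP//B3LYP-D3(BJ)/def2-SVP in the gas phase. On the barrier, the blind forecast of 23.0 kcal/mol for the barrier in electronic energy above the separated molecules at ωB97M-V/def2-TZVP//B3LYP-D3(BJ)/def2-SVP in the gas phase proved 6.2 kcal/mol too low.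

Next, the kinds of energy, one at a time. The first stop is a barrier that comes to 30.5 kcal/mol in electronic energy with zero-point energy above the separated molecules at ωB97M-V/def2-TZVP//B3LYP-D3(BJ)/def2-SVP in the gas phase. Then comes a barrier that comes to 29.8 kcal/mol in enthalpy above the separated molecules at ωB97M-V/def2-TZVP//B3LYP-D3(BJ)/def2-SVP in the gas phase. The move to free energy gives a barrier that comes to 42.6 kcal/mol in free energy (harmonic, 1 atm) above the separated molecules at ωB97M-V/def2-TZVP//B3LYP-D3(BJ)/def2-SVP in the gas phase.

The treatment of low modes after Grimme places each vibration's entropy between that of a harmonic oscillator and that of a free rotor, nearer the rotor the softer the vibration, while zero-point energy and enthalpy stay harmonic. That treatment gives a barrier that comes to 43.0 kcal/mol in free energy (low modes after Grimme, 1 atm) above the separated molecules at ωB97M-V/def2-TZVP//B3LYP-D3(BJ)/def2-SVP in the gas phase. Changing the standard state gives a barrier that comes to 40.7 kcal/mol in free energy (harmonic, 1 M) above the separated molecules at ωB97M-V/def2-TZVP//B3LYP-D3(BJ)/def2-SVP in the gas phase. Both changes at once give a barrier that comes to 41.1 kcal/mol in free energy (low modes after Grimme, 1 M) above the separated molecules at ωB97M-V/def2-TZVP//B3LYP-D3(BJ)/def2-SVP in the gas phase.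

Now I keep the geometries and change the level. The barrier in electronic energy above the separated molecules in the gas phase, always with the saddle point and the minima on both sides as optimised at B3LYP-D3(BJ)/def2-SVP, comes to 23.1 kcal/mol at B3LYP-D3(BJ)/def2-SVP, 27.2 kcal/mol at M06-2X/6-311+G(d,p), 29.5 kcal/mol at ωB97X-D/6-311+G(d,p), 30.9 kcal/mol at ωB97X-D/def2-TZVP and 29.2 kcal/mol at ωB97M-V/def2-TZVP. Each against the geometry's own level: going from B3LYP-D3(BJ)/def2-SVP to M06-2X/6-311+G(d,p)//B3LYP-D3(BJ)/def2-SVP, in electronic energy in the gas phase, raises the barrier, counted from the separated molecules, by 4.1 kcal/mol. Going from B3LYP-D3(BJ)/def2-SVP to ωB97X-D/6-311+G(d,p)//B3LYP-D3(BJ)/def2-SVP, in electronic energy in the gas phase, raises the barrier, counted from the separated molecules, by 6.4 kcal/mol. Going from B3LYP-D3(BJ)/def2-SVP to ωB97X-D/def2-TZVP//B3LYP-D3(BJ)/def2-SVP, in electronic energy in the gas phase, raises the barrier, counted from the separated molecules, by 7.8 kcal/mol.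

Last, where the step leads. The path ends with a -58.8 kcal/mol reaction energy in electronic energy between the minima at the two ends of the path at B3LYP-D3(BJ)/def2-SVP in the gas phase. The same ends have a -62.2 kcal/mol reaction energy in electronic energy between the minima at the two ends of the path at ωB97M-V/def2-TZVP//B3LYP-D3(BJ)/def2-SVP in the gas phase. The free molecules have a -63.0 kcal/mol reaction energy in electronic energy between the separate, relaxed molecules of the two sides at ωB97M-V/def2-TZVP//B3LYP-D3(BJ)/def2-SVP in the gas phase. The blind forecast of -52.0 kcal/mol for the reaction energy in electronic energy between the separate, relaxed molecules of the two sides at ωB97M-V/def2-TZVP//B3LYP-D3(BJ)/def2-SVP in the gas phase proved 11.0 kcal/mol too high.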